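`C=C[C:3]#[N+:5][O-:8].O=[N+]([O-])/[CH:2]=[CH:9]/C1CC1`

Two bonds have to be made: C3-C2 forms and O8-C9 forms. No bond of the drawn structures is broken outright. The partners are `C=C[C:3]#[N+:5][O-:8]` and `O=[N+]([O-])/[CH:2]=[CH:9]/C1CC1`, and what comes of them is `C=C[C:3]1=[N:5][O:8][C@H:9](C2CC2)[C@H:2]1[N+](=O)[O-]`.

What do the drawings say about the remaining reacting bonds? C3-N5 is drawn triple in the starting molecule and double in the product. C2-C9 drops to a single bond. C3 carries a vinyl group, C2 the nitro group and C9 the cyclopropyl group, and all three groups pass through unchanged.

Which atoms take part at the saddle point? C3, N5 and O8 come from one molecule, C2 and C9 from the other, and at the transition state these reacting atoms form a ring of five.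

How high does that saddle point lie above the two molecules, and how does the number depend on the level chosen? An energy needs its convention stated: what follows is electronic energy at B3LYP-D3(BJ)/def2-SVP in the gas phase wherever nothing else is named, with each barrier counted from the separated molecules. All structures were optimised at that level, and each further level is a single point on them.

What does the geometry's own level say? The climb to the saddle point comes out as a barrier in electronic energy above the separated molecules at B3LYP-D3(BJ)/def2-SVP in the gas phase that comes to 7.3 kcal/mol. For the whole step the same calculation finds a reaction energy of -41.2 kcal/mol in electronic energy between the separate, relaxed molecules of the two sides at B3LYP-D3(BJ)/def2-SVP in the gas phase.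

What comes of the change to the other functional with the split-valence basis set? The single points yield a barrier in electronic energy above the separated molecules at M06-2X/6-31G(d)//B3LYP-D3(BJ)/def2-SVP in the gas phase that comes to 10.8 kcal/mol. As for the difference, set against B3LYP-D3(BJ)/def2-SVP, M06-2X/6-31G(d)//B3LYP-D3(BJ)/def2-SVP raises the barrier, counted from the separated molecules, by 3.5 kcal/mol, both in electronic energy in the gas phase. The step itself has a reaction energy of -50.1 kcal/mol in electronic energy between the separate, relaxed molecules of the two sides at M06-2X/6-31G(d)//B3LYP-D3(BJ)/def2-SVP in the gas phase.

And with the triple-zeta basis set that also carries diffuse functions? Here the computed result is a barrier in electronic energy above the separated molecules at M06-2X/6-311+G(d,p)//B3LYP-D3(BJ)/def2-SVP in the gas phase that comes to 12.9 kcal/mol. For the step as a whole there is a reaction energy of -45.7 kcal/mol in electronic energy between the separate, relaxed molecules of the two sides at M06-2X/6-311+G(d,p)//B3LYP-D3(BJ)/def2-SVP in the gas phase. Against the starting level, set against B3LYP-D3(BJ)/def2-SVP, M06-2X/6-311+G(d,p)//B3LYP-D3(BJ)/def2-SVP raises the barrier, counted from the separated molecules, by 5.5 kcal/mol, both in electronic energy in the gas phase.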